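`C[C@@:3]1([CH:4]=O)[CH:5]=[CH:9][CH:6]=[C:1]1[N+](=O)[O-]`

C4-C5 forms and C4-C3 breaks in this reaction: `C[C@@:3]1([CH:4]=O)[CH:5]=[CH:9][CH:6]=[C:1]1[N+](=O)[O-]>>C[C:3]1=[C:1]([N+](=O)[O-])[CH:6]=[CH:9][C@H:5]1[CH:4]=O`. The step drawn here, read from left to right, is a [1,5]-sigmatropic shift of an acyl group around a cyclopentadiene ring.

The reactant, `C[C@@:3]1([CH:4]=O)[CH:5]=[CH:9][CH:6]=[C:1]1[N+](=O)[O-]`, is built on a five-membered carbon ring whose atoms run C3, C5, C9, C6, C1 and back to C3. C3 is the ring's one saturated carbon and a stereocentre as drawn. It has four carbon neighbours: the ring atoms C5 and C1, a methyl group, and the formyl group, whose carbon is C4. C4 carries a hydrogen and a doubly bonded oxygen. The ring holds two double bonds, C5-C9 and C6-C1, joined by the single bond C9-C6. C5, C9 and C6 each bear one hydrogen. C1 bears the nitro group, with a formal plus charge on its nitrogen and a formal minus charge on one oxygen.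

C4 is the atom that changes partner: C4-C3 breaks and C4-C5 forms, and the formyl group keeps its hydrogen and its oxygen. Of the two ring neighbours of C3, C5 is the one that receives the group. In the same step C5-C9 drops to a single bond, C6-C1 drops to a single bond, C9-C6 rises to a double bond and C3-C1 rises to a double bond.

The product, `C[C:3]1=[C:1]([N+](=O)[O-])[CH:6]=[CH:9][C@H:5]1[CH:4]=O`, has its saturated ring carbon at C5, which now bears a hydrogen and the formyl group and is the stereocentre as drawn, while C3, with its methyl group, is doubly bonded to C1, which bears the nitro group.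

Barriers from the reactant at its lowest located minimum, in electronic energy, in the gas phase, on geometries optimised at B3LYP-D3(BJ)/def2-SVP. This step's barrier is 13.7 kcal/mol at B3LYP/def2-SVP and 14.4 kcal/mol at B3LYP-D3(BJ)/def2-SVP: it moves by +0.7 kcal/mol. For that change the class's median is +0.4 kcal/mol over 136 steps computed alike; eight of ten lie between -0.3 kcal/mol and +1.2 kcal/mol; this step lies inside that span. Between B3LYP/def2-SVP and B3LYP-D3(BJ)/def2-SVP the class's median move is small, +0.4 kcal/mol: on a next step of this class computed alike it is the allowance that counts: 0.8 kcal/mol around the barrier at B3LYP/def2-SVP with the median added, as in eight of ten or more of these steps. This step's own sum, 14.1 kcal/mol, misses its barrier at B3LYP-D3(BJ)/def2-SVP by 0.3 kcal/mol: within the allowance; without the median added the miss is 0.7 kcal/mol; this step is itself among the 136 steps counted.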